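`C[C:7](=[O:5])[C:2](C1OCCO1)=[C:1]=[O:9].C[C:6]#[C:4]C`

The bonds O5-C6 and C1-C4 have to be made in `C[C:7](=[O:5])[C:2](C1OCCO1)=[C:1]=[O:9].C[C:6]#[C:4]C>>C[c:7]1[o:5][c:6](C)[c:4](C)[c:1](=[O:9])[c:2]1C1OCCO1`, but what are these molecules, and what else changes between the two sides?

The step drawn here, read from left to right, is a [4+2] cycloaddition of an alpha-oxoketene with an alkyne to a 4H-pyran-4-one.

Start on the left with the ketene, `C[C:7](=[O:5])[C:2](=[C:1]=[O:9])C1OCCO1`. C1 carries O9 by a double bond and is joined to C2 by another double bond, with no further substituent on C1. C2 also bears C7, the carbonyl carbon of an acetyl group, whose oxygen is O5 and whose other substituent is a methyl group. The remaining group on C2 is a saturated five-membered ring with two oxygen atoms, attached through the ring carbon that lies between those oxygens. O5 has C7 as its one neighbour on this side.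

The partner is the alkyne `C[C:6]#[C:4]C`. C6 and C4 are joined by a triple bond, and each of them bears one methyl group.

On the right stands the product, `C[c:6]1[o:5][c:7](C)[c:2](C2OCCO2)[c:1](=[O:9])[c:4]1C`, a six-membered ring that runs from C7 through O5, C6, C4, C1 and C2 and closes back onto C7. The new bond O5-C6 makes O5 the ring oxygen, and the new bond C1-C4 joins the ketene carbon to the alkyne carbon. No drawn bond is gone outright. Among the bonds that stay, O5-C7 drops to a single bond, and C2-C1 drops to a single bond as well. C7-C2 rises to a double bond. C6-C4, triple on the left, is a double bond in the ring.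

Each reaction energy is taken between the separate, relaxed molecules of the two sides; the energies are electronic, in the gas phase; one set of geometries, optimised at B3LYP-D3(BJ)/def2-SVP, serves both levels.

At B3LYP/def2-SVP this step's reaction energy is -53.9 kcal/mol; at B3LYP-D3(BJ)/def2-SVP it is -61.6 kcal/mol; that is a shift of -7.7 kcal/mol.

In this class, with 277 steps counted, the shift has a median of -6.0 kcal/mol, eight of ten from -7.2 kcal/mol to -4.8 kcal/mol; this step, one of those counted, lies under that span.

On a further step of the class, its reaction energy at B3LYP/def2-SVP less 6.0 kcal/mol stands for the one at B3LYP-D3(BJ)/def2-SVP, with a margin of 1.2 kcal/mol, that span's farthest reach from its median; that margin is on the change of level alone.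

For this step the rule yields -53.9 kcal/mol less 6.0 kcal/mol, that is -59.9 kcal/mol; the value computed at B3LYP-D3(BJ)/def2-SVP is -61.6 kcal/mol, a gap of 1.7 kcal/mol, outside the margin.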